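The forecaster could see the two drawn molecules, the list of bonds that change, and the question put to it. It saw no energy, no length and no bond order from the calculation.

What do the structures show? Partner A is `[CH2-:8]/[N+:6](C)=[CH:2]\C#N`, which bears C2, N6 and C8, and partner B is `[CH:1]#[C:7]OCC`, which bears C1 and C7. In partner A the positively charged N6 carries a methyl group and sits between the anionic methylene C8 and C2, the carbon that bears the cyano group. In partner B the triple bond joins C7, which holds the ethoxy group, to the terminal C1. C2-C7 forms and C8-C1 forms, so a five-membered ring closes in the product `CCOC1=CCN(C)[C@@H]1C#N`.

How did the forecast get to its lengths? The forecaster reasoned that the negative charge of the ylide lives mainly on the unsubstituted C8, which is probably mistaken, as the cyano group stabilises that charge at the C2 end. It reasoned, again probably wrongly, that C2 carries less of the filled orbital, since the cyano group ties it up; C2 is likely to carry at least as much as C8. On the alkyne, the forecaster mistakenly thought the larger lobe of the empty orbital to lie at C1, because the oxygen lone pair would mix mostly at C7; in fact the ethoxy group makes C1 the nucleophilic end and C7 the electrophilic one. On the forecaster's premises, C8-C1 was therefore expected to be the shorter contact at the saddle point. C2-C7 was expected to be the longer one, since the forecaster, on the same mistaken view of the alkyne, judged C7 to be saturated by the ethoxy group.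

How did it get to its barrier? The forecaster argued that the ylide is a reactive partner and the alkyne an open one. It reasoned that an ethoxy-bearing alkyne would be a mismatched partner for it, so the climb should be small without vanishing. With the energy release still to come, the forecaster concluded that the transition state should be early.

Where do the two new contacts stand at the saddle point? The optimised structure has C2-C7 measuring 2.45 Å at the transition state. On this contact, the forecast of 2.55 Å for C2-C7 was 0.10 Å too long, which counts as a hit. The other contact appears with C8-C1 measuring 2.42 Å. The forecast of 2.20 Å for C8-C1 was 0.22 Å too short.

What does the motion across the saddle look like? The frequency analysis yields a single imaginary frequency of 368i cm-1. Within that mode, of the stretching of the two forming bonds in the imaginary mode, C2-C7 makes up 46%, and of the stretching of the two forming bonds in the imaginary mode, C8-C1 makes up 54%.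

How far have the bonds come? A convention is needed here: charges are IAO charges and bond orders are Wiberg bond orders in the IAO basis, at B3LYP-D3(BJ)/def2-SVP. By that count, the bond order of C2-C7 at the transition state, 0.19, and that of C8-C1, 0.24, are about the same. Expressed as progress, on average the two forming bonds stand at 22% of their change in bond order at the transition state. Concerning the place of the saddle point on the path, the blind forecast that the transition state would be early holds: the saddle point is early.

Which way does charge move between the partners? At the saddle point partner A has given up 0.08 e of charge at the transition state. Among the orbital gaps, the gap from the HOMO of partner A to the LUMO of partner B at B3LYP-D3(BJ)/def2-SVP, 6.6 eV, is larger than the gap from the HOMO of partner B to the LUMO of partner A at B3LYP-D3(BJ)/def2-SVP, 5.1 eV.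

What does it cost to bend the partners into shape? For the energies one convention applies: what follows is electronic energy at ωB97M-V/def2-TZVP on geometries from B3LYP-D3(BJ)/def2-SVP in the gas phase wherever nothing else is named, with each barrier counted from the complex of the two partners. In the distortion analysis, the electronic distortion energy of partner B at B3LYP-D3(BJ)/def2-SVP in the gas phase, 8.2 kcal/mol, is larger than that of partner A, 7.1 kcal/mol. Set against these costs is an electronic interaction energy of -14.6 kcal/mol between the two distorted partners at the transition state at B3LYP-D3(BJ)/def2-SVP in the gas phase.

How much energy lies between the two ends of the path? The calculation gives a reaction energy of -78.4 kcal/mol in electronic energy between the minima at the two ends of the path at ωB97M-V/def2-TZVP//B3LYP-D3(BJ)/def2-SVP in the gas phase.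

How high is the climb? The computed profile has a 0.6 kcal/mol barrier in electronic energy above the separated molecules at B3LYP-D3(BJ)/def2-SVP in the gas phase. Beside it stands a 9.2 kcal/mol barrier in electronic energy above the complex of the two partners at ωB97M-V/def2-TZVP//B3LYP-D3(BJ)/def2-SVP in the gas phase. For this quantity, the blind forecast of 8.5 kcal/mol for the barrier in electronic energy above the complex of the two partners at ωB97M-V/def2-TZVP//B3LYP-D3(BJ)/def2-SVP in the gas phase was 0.7 kcal/mol too low, which counts as a hit.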